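`C[C:9]#[N+:2][CH2-:1].CO[C:6]#[CH:7]>>CO[C:6]1=[CH:7][CH2:1][N:2]=[C:9]1C`

`CC(C)(C)[C:9]#[N+:2][CH2-:1].CO[C:6]#[CH:7]>>CO[C:6]1=[CH:7][CH2:1][N:2]=[C:9]1C(C)(C)C`

Each of the two reactions drawn here, read from left to right, is a 1,3-dipolar cycloaddition of a nitrile ylide to an alkyne.

The single change between the two structures is the group on C9: a methyl group in the methyl member, a tert-butyl group in the tert-butyl member. In each member, the first molecule is a nitrile ylide, in which C9 is triply bonded to the positively charged N2, and N2 is singly bonded to the negatively charged methylene carbon C1. The second molecule is the same alkyne in both members, methoxyacetylene: C6 bears the methoxy group and is triply bonded to C7, which carries one hydrogen. Two bonds form in both reactions, C9-C6 and C1-C7, and none breaks. C6-C7, a triple bond in the alkyne, stands as a double bond in the product. The varied group sits directly on C9, an atom that receives one of the new bonds, and it stays on that atom in the product. Each product is a neutral five-membered ring of C6, C7, C1, N2 and C9. In this ring, C1 is a methylene carbon between C7 and N2, and N2 carries a double bond to the ring carbon that bears the varied group. The methoxy group remains on C6.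

The geometries come from the gas phase for both media; at 1.0 kcal/mol or less a gap counts as too close to call; either member's barrier starts from the separated molecules; every barrier below is an electronic energy at B3LYP-D3(BJ)/def2-SVP. In the gas phase, the methyl member has a barrier of 4.4 kcal/mol and the tert-butyl member one of 2.6 kcal/mol: the tert-butyl member has the lower barrier, by 1.8 kcal/mol. In a conductor-like polarizable continuum model of toluene one finds a barrier of 5.4 kcal/mol for the methyl member and of 3.9 kcal/mol for the tert-butyl member: the two lie 1.5 kcal/mol apart, and the tert-butyl member has the lower barrier. Set against the gas phase, the conductor-like model of toluene moves the methyl member's barrier by +1.0 kcal/mol and the tert-butyl member's by +1.3 kcal/mol; the tert-butyl member's barrier less the methyl member's makes a gap of -1.8 kcal/mol before the change and of -1.5 kcal/mol after, a move of 0.3 kcal/mol. Over 260 counted pairs, made of 262 reactions of this class, the same change of medium moves a barrier by 1.0 kcal/mol in the median and a pair's gap by 0.2 kcal/mol, sizes without sign; eight of ten gaps move by 0.4 kcal/mol or less; 177 of the pairs have a gap that is called in the gas phase: in the conductor-like model of toluene the order is kept in 168 of these, turned round in none and too close to call in 9; this pair is one of those counted. If a further pair of this class is in question, what the gap is in the gas phase serves as the estimate in the conductor-like model of toluene, and eight of ten stay within 0.4 kcal/mol of that; the barriers themselves move at least twice as far: 1.0 kcal/mol in the median against 0.2 kcal/mol; what is counted is what the change of medium does to a pair's gap, not the error of the continuum model. For this pair the gap's move is 0.3 kcal/mol: within the 0.4 kcal/mol that covers eight cases of ten; the order of the two holds, with the tert-butyl member the lower in the gas phase as in the conductor-like model of toluene.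

How often such an estimate holds was counted on some computed cases of the class; for further cases it may hold less often.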